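In `C/[N:2]=[N+:8](\C)[N-:5]C(=O)C(F)(F)F.C=CC[CH:3]=[CH2:9]>>C=CC[C@H:3]1[N:5](C(=O)C(F)(F)F)[N:8](C)[N:2](C)[CH2:9]1` two bonds have to be made, N2-C9 and N5-C3, and none is broken outright: N2-N8 drops to a single bond, and C9-C3 drops to a single bond. As drawn, from left to right, this step is a 1,3-dipolar cycloaddition of an azimine to an alkene.

The azimine `C/[N:2]=[N+:8](\C)[N-:5]C(=O)C(F)(F)F` is an open chain of three nitrogen atoms, N2, N8 and N5. N2 stands at one end of this chain, carries a methyl group and is joined by a double bond to N8. N8 is the central nitrogen; it carries a second methyl group and a formal positive charge. N5 stands at the other end of the chain and carries a formal negative charge. It also bears a trifluoroacetyl group: the carbonyl carbon stands directly on N5, and a trifluoromethyl group stands on that carbonyl carbon. The diene `C=CC[CH:3]=[CH2:9]` has two carbon-carbon double bonds, separated by one methylene group, and one of them reacts, the one between C3 and C9. C9 is a terminal methylene carbon with two hydrogens. C3 carries one hydrogen and an allyl group, made up of the separating methylene group and the second double bond. That second double bond bears no label and stands unchanged in the product.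

The new bonds join the two ends of the nitrogen chain to the two carbons: the methyl-bearing N2 to the methylene carbon C9, and the acylated N5 to the allyl-bearing C3. At the saddle point the reacting atoms form a ring of five atoms, and the shape is exo. The product `C=CC[C@@H:3]1[CH2:9][N:2](C)[N:8](C)[N:5]1C(=O)C(F)(F)F` has a five-membered ring of three nitrogen atoms and two carbon atoms, running from C3 through N5, N8, N2 and C9 back to C3. It is drawn without formal charges. In this ring N2 and N8 each keep their methyl group, N5 keeps its trifluoroacetyl group, and C3 keeps its allyl group and its hydrogen. C3 is drawn with a defined configuration.

How far a bond has come means the share that it has made of its change in Wiberg bond order between the path's two ends; energies are electronic, at B3LYP-D3(BJ)/def2-SVP, in the gas phase, counted from the complex of the two partners. 13.2 kcal/mol up to the saddle point, -34.3 kcal/mol from end to end of the path. At the saddle point N2-C9 measures 2.01 Å (bond order 0.46) and N5-C3 measures 2.30 Å (bond order 0.30). On the mean the two forming bonds have come 39% of their way at the saddle point; the 45 steps of its class computed alike show a median of 39%, eight of ten between 35% and 41%: this step lies inside that span. These steps split at their median reaction energy, -26.9 kcal/mol: the more downhill half has its saddle points at a median of 38%, the other half at 40%: in this class the bonds have come less far at the saddle points of the more downhill steps; this step is of the more downhill half. Three classes, computed alike and ordered by their median reaction energies, each with that median and, behind it, the median of how far the bonds have come at its saddle points: 158 steps of the kind a 1,3-dipolar cycloaddition of an azimine to an alkyne: -51.5 kcal/mol, 30%; this step's own class, 45 steps: -26.9 kcal/mol, 39%; 49 steps of the kind a loss of carbon monoxide from a pyrrole-2,3-dione to an imidoylketene: +39.7 kcal/mol, 75%. Eight of ten or more of the steps of this step's class keep within 4 points of its median; allow for as much on a next step of the class; less far the more downhill that next step is. At the more reliable ωB97M-V/def2-TZVP the median reaction energy for the loss of carbon monoxide from a pyrrole-2,3-dione to an imidoylketene would be about +31 kcal/mol in place of +39.7 kcal/mol.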